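Question: how does propene insert into a ring bond of the four-membered amino ketone, where along the path does the transition state lie, and how high is the barrier?

The two partners are `C[CH:6]=[CH2:3]` and `O=[C:1]1CN[CH2:2]1`, and the product is `C[CH:6]1[CH2:3][C:1](=O)CN[CH2:2]1`. In the alkene, C6 carries a methyl group and C3 is the unsubstituted methylene end. In the ketone, C1 is the carbonyl carbon of a four-membered ring. C2 is a ring methylene group that sits between C1 and the ring nitrogen. The product is a six-membered ring, so the two alkene carbons must enter between C1 and C2. The bond C2-C1 breaks. The bonds C3-C1 and C6-C2 form. The bond C6-C3 drops to a single bond. The reacting atoms C1, C2, C6 and C3 make up a ring of four atoms at the saddle point.

From the structures alone, a forecaster reasoned as follows. The forecaster thought that pairing a single bond with a double bond on one face should be unfavourable, so it expected a costly climb despite the opening of the small ring. The forecaster reasoned that the carbonyl carbon would be attacked by the methylene end of the alkene, since the methyl group should support positive character on the other alkene carbon. The ring bond was then expected to stretch and break under this push, with the nitrogen next to C2 thought to help the opening fragment. The forecaster concluded that the break of C2-C1 would come before the closure of C6-C2. The forecaster judged that the saddle point should lie midway. The forecaster pictured the descent as a second and separate closing phase, so the path would run in two stages.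

Now the calculation, with two conventions stated at the outset: what follows is electronic energy at B3LYP-D3(BJ)/def2-SVP in the gas phase wherever nothing else is named, with each barrier counted from the complex of the two partners, and by bond order is meant the Wiberg bond order in the IAO basis, by charge the IAO charge.

The place to look at is the top of the path, with all three changing bonds side by side: 45% into the stretch of the path in which the bonds change, the electronic energy at B3LYP-D3(BJ)/def2-SVP in the gas phase stands at 52.0 kcal/mol above the complex of the two partners; C6-C2 is 2.40 Å long (bond order 0.18), C3-C1 is 1.73 Å long (0.63), C2-C1 is 1.88 Å long (0.57). On the location of this point: the blind forecast that the transition state would be central holds: judged by how far the bond changes have come, the transition state is central.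

The height of the climb comes out as a barrier of 52.0 kcal/mol in electronic energy above the complex of the two partners at B3LYP-D3(BJ)/def2-SVP in the gas phase. A single-point energy on the same geometry gives a barrier of 54.5 kcal/mol in electronic energy above the complex of the two partners at ωB97M-V/def2-TZVP//B3LYP-D3(BJ)/def2-SVP in the gas phase. As for the height, the blind forecast of 48.0 kcal/mol for the barrier in electronic energy above the complex of the two partners at B3LYP-D3(BJ)/def2-SVP in the gas phase lies 4.0 kcal/mol under the calculated value.

The next thing to look at is the distance between C6 and C2 on the product side of the top: 77% into the stretch of the path in which the bonds change, the electronic energy at B3LYP-D3(BJ)/def2-SVP in the gas phase stands at 20.1 kcal/mol above the complex of the two partners; C6-C2 is 2.19 Å long (bond order 0.72), C3-C1 is 1.53 Å long (0.93), C2-C1 is 2.22 Å long (0.11).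

Do the two new bonds change at once or in sequence? In the computed path, along the path C3-C1 changes before C6-C2. The blind forecast that C2-C1 would change before C6-C2 along the path has the numbers leaning in its favour: they put C2-C1 ahead, though not by enough on every measure for a firm call. Regarding the number of phases, the forecast that the path would run in two stages does not hold: the path has a single stage.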